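`[CH:8]#[N+:2][NH-:6].CC[C:3](C)=[S:4]`

Student: Which bonds change when these two molecules react, and where on the way does the transition state lie?

Tutor: The bonds to make are C8-S4 and N6-C3, in this reaction: `[CH:8]#[N+:2][NH-:6].CC[C:3](C)=[S:4]>>CC[C@:3]1(C)[NH:6][N:2]=[CH:8][S:4]1`. As drawn, from left to right, this step is a 1,3-dipolar cycloaddition of a nitrile imine to a thiocarbonyl group.

Read the left side atom by atom. In `[CH:8]#[N+:2][NH-:6]` a chain of three atoms runs from C8, which carries one hydrogen, through N2, with its formal positive charge, to N6, which carries one hydrogen and a formal negative charge. C8 and N2 are joined by a triple bond as drawn. In `CC[C:3](C)=[S:4]` C3 bears a methyl group and an ethyl group and is joined to S4 by a double bond.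

Now read across the arrow. The two ends of the chain each take one atom of the other molecule: C8 takes the sulfur S4, and N6 takes the carbon C3. Nothing is drawn as broken outright. S4-C3 drops to a single bond. C8-N2 is drawn double on the right. N2-N6 is drawn single on both sides. Both formal charges are gone on the right. The ring drawn there has five members: C3, S4, C8, N2 and N6. The methyl and ethyl groups stay on C3, and the hydrogens stay on C8 and N6.

Two conventions come in here, before any numbers. Energies are given in electronic energy at B3LYP-D3(BJ)/def2-SVP in the gas phase, unless something else is named, and a barrier is counted from the complex of the two partners. Also, by bond order is meant the Wiberg bond order in the IAO basis, by charge the IAO charge.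

Where on the path does the transition state lie? The transition state comes at 25% of the stretch of the path in which the bonds change. The path runs in one stage.

How far have the bond changes come at that point? Judged by how far the bond changes have come at the transition state, 16% on average (under 40% early, over 60% late), the transition state is early; the per cent of the stretch says where it lies on the way, which is another measure.

Now look at the pairs C8 with S4 and N6 with C3. 25% into the stretch of the path in which the bonds change, the electronic energy at B3LYP-D3(BJ)/def2-SVP in the gas phase stands at 1.7 kcal/mol above the complex of the two partners; C8-S4 is 2.65 Å long (bond order 0.19), N6-C3 is 2.50 Å long (0.17).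

How high is the top of the path? The calculation gives a barrier in electronic energy above the complex of the two partners at B3LYP-D3(BJ)/def2-SVP in the gas phase that comes to 1.7 kcal/mol. Beside it stands a barrier in electronic energy above the complex of the two partners at ωB97M-V/def2-TZVP//B3LYP-D3(BJ)/def2-SVP in the gas phase that comes to 3.3 kcal/mol.

Now turn to C8-S4 and N6-C3 once more. 97% into the stretch of the path in which the bonds change, the electronic energy at B3LYP-D3(BJ)/def2-SVP in the gas phase stands at 46.2 kcal/mol below the complex of the two partners; C8-S4 is 1.90 Å long (bond order 0.98), N6-C3 is 1.62 Å long (0.90). At 97% of that stretch the path is not yet at its end: the energy there lies 9.5 kcal/mol above the minimum at the product end of the path. The step comes with a reaction energy of -55.7 kcal/mol in electronic energy between the minima at the two ends of the path at B3LYP-D3(BJ)/def2-SVP in the gas phase.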